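`CC(C)(C)[NH2+:4][BH3-:9].C[CH:7]=[O:8]`

On the nitrogen end of the first molecule, N4 carries a tert-butyl group and two hydrogens, one of them named H4, and it is bonded to B9. B9 carries three hydrogens, one of them named H9. This molecule is tert-butylamine borane, `[BH3-:9][NH2+:4]C(C)(C)C`; as drawn, N4 has a formal plus charge and B9 a formal minus charge, so the molecule as a whole is neutral. The carbon attached to N4 carries three methyl groups and no hydrogen. The second molecule is acetaldehyde, `C[CH:7]=[O:8]`. Its C7 carries a methyl group and one hydrogen and is double-bonded to O8, and O8 carries nothing else.

The drawn reaction moves one hydrogen from each of the two neighbouring atoms of the first molecule onto the carbonyl group of the second. H9 goes from boron to carbon: B9-H9 breaks and H9-C7 forms. H4 goes from nitrogen to oxygen: H4-N4 breaks and H4-O8 forms. In the same step, C7-O8 drops to a single bond.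

One product is `[BH2:9][NH:4]C(C)(C)C`. The tert-butyl group stays on N4, which now carries one hydrogen, and B9 keeps its two remaining hydrogens. N4 and B9 are still joined, and neither atom has a formal charge as drawn. The other product is ethanol, `C[CH2:7][OH:8]`. The methyl group stays on C7, which now carries two hydrogens, its original one and the former H9. O8 is now the oxygen of a hydroxyl group, with the former H4 on it. Every atom of the two starting molecules ends up in one of these two products, and neither the tert-butyl group nor the methyl group has a bond that changes.

This reaction's class has a card, which rests on 43 reactions of our own computing; each is, as drawn, a transfer of two hydrogens from an amine borane to a carbonyl group, and has a path that joins its two ends; all of them pair ammonia borane or an amine borane with an aliphatic aldehyde. Energies are electronic energies at ωB97M-V/def2-TZVP//B3LYP-D3(BJ)/def2-SVP in the gas phase; a barrier counts from the separated molecules. Eight of ten barriers of the card lie between 0.8 kcal/mol and 5.4 kcal/mol; the median is 2.9 kcal/mol. Tried on its own members, each left out in turn, the median of the others misses the calculated barrier by 1.8 kcal/mol on the mean; 65% of these estimates lie within two kcal/mol. Left out in its turn, this reaction is given 2.9 kcal/mol. Computed for this reaction itself, the barrier is 4.5 kcal/mol. Among the card's barriers this one lies inside the span that holds eight of ten. At 1.6 kcal/mol too low, the estimate's miss is about as large as the card's mean error of 1.8 kcal/mol. At the saddle point, for H4-O8 the card's middle eight tenths run from 1.33 Å to 1.41 Å, the card's estimate is 1.38 Å, the calculated length 1.36 Å; for H9-C7 the card's middle eight tenths run from 1.36 Å to 1.42 Å, the card's estimate is 1.40 Å, the calculated length 1.37 Å; for H4-N4 the card's middle eight tenths run from 1.13 Å to 1.16 Å, the card's estimate is 1.14 Å, the calculated length 1.15 Å; for B9-H9 the card's middle eight tenths run from 1.35 Å to 1.38 Å, the card's estimate is 1.37 Å, the calculated length 1.38 Å. As judged by how far its bonds have changed, the saddle point is early.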